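Bonds to make and break, by label, in `C[c:6]1[n:3][n:9][cH:7][n:1][n:11]1.C[C:8]#[C:2]Br>>C[C@:6]12[N:3]=[N:9][C@H:7]([N:1]=[N:11]1)[C:8](C)=[C:2]2Br`. As drawn, from left to right, this step is a Diels-Alder reaction of an azine with an alkyne. The left side holds two molecules. One is `C[c:6]1[n:3][n:9][cH:7][n:1][n:11]1`, a six-membered ring of four nitrogens and two carbons, with C6 and C7 separated by a nitrogen pair on each route round the ring: N3 and N9 on one, N11 and N1 on the other. The other is `C[C:8]#[C:2]Br`, an alkyne whose triple bond joins C8 and C2. At the reacting atoms, C6 carries a methyl group and C7 a hydrogen, while C8 carries a methyl group and C2 a bromine. The right side holds one molecule, `C[C:8]1=[C:2](Br)[C@:6]2(C)[N:11]=[N:1][C@H:7]1[N:9]=[N:3]2`, which is bicyclic, with C6 and C7 as its bridgeheads. Two bonds form, C6-C2 and C7-C8. The methyl-bearing C6 is joined to the bromine-bearing C2, and the hydrogen-bearing C7 to the methyl-bearing C8. As drawn, every atom stays on board and every bonded pair stays bonded. C2-C8 drops to a double bond. C6-N3, C6-N11, N1-C7 and N9-C7 each drop to a single bond. N3-N9 and N11-N1 are the double bonds of the two nitrogen bridges, and the third bridge is C2-C8. The class is one in which two molecules become one; energies, geometries and harmonic frequencies alike come from B3LYP-D3(BJ)/def2-SVP, gas phase; both reaction energies are differences between the separate, relaxed molecules of the two sides, product side less reactant side; each species counts as an ideal gas at 1 atm, 298.15 K; what is called the entropy term is minus the temperature times the change of entropy: plus where entropy is lost, minus where it is gained. This step's reaction energy: -43.4 kcal/mol in electronic energy, -25.7 kcal/mol in free energy; the correction is +17.7 kcal/mol. Two molecules end as one, so free motion has turned into vibration: the entropy term alone comes to +16.0 kcal/mol; what is left of the correction, +1.7 kcal/mol, is zero-point energy and thermal enthalpy. Class aside, over 30,148 computed steps in which two molecules become one, none larger than 28 non-hydrogen atoms, the corrections centre on a median of +18.1 kcal/mol, with four in five between +16.0 kcal/mol and +19.8 kcal/mol; for a step whose class is not counted, that gives the rule by the count of molecules: electronic reaction energy plus 18.1 kcal/mol, margin 2.1 kcal/mol. That margin comes from the classes counted, most of them cycloadditions, and does not hold for every class: many steps that join two molecules add only about 15 kcal/mol. Among 182 counted steps of this class the median correction is +17.7 kcal/mol; +15.7 kcal/mol to +19.3 kcal/mol holds four in five; the step told here stands inside that range. To estimate the reaction energy in free energy of a further step of this class, add 17.7 kcal/mol to its electronic reaction energy and allow a margin of 2.0 kcal/mol (how far that range reaches from its median: at least four in five of the counted steps stay within that margin); neither margin says how accurate a reaction energy is at this level: each measures the spread of the correction. For this step the count of molecules alone leads to -25.3 kcal/mol, the calculation to -25.7 kcal/mol: a gap of 0.4 kcal/mol, inside the count's margin of 2.1 kcal/mol. The class's rule on this step: -43.4 kcal/mol plus 17.7 kcal/mol gives -25.7 kcal/mol, which is the computed value to the tenth; on this step the class's rule is the closer of the two.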